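`C=[C:12]1[C-:8](O)[C:11](C)(C)[N@H+:4]1N>>C=[C:12]([C:8](O)=[C:11](C)C)[NH:4]N` is the first reaction, and I start with its four labelled atoms, which make up the ring of the starting material. C12 is the ring carbon that carries a methylene group outside the ring through a double bond. C8 is its neighbour, a carbon drawn with a negative formal charge and a hydroxyl group. C11 comes next and bears two methyl groups. N4 sits between C11 and C12; it is drawn with a positive formal charge, it has one hydrogen, and an amino group hangs on it. The ring has four members, three carbons and one nitrogen, and the two formal charges stand on ring atoms that are not bonded to each other.

What changes in this molecule? N4-C11 breaks, and with that the ring is open. C8-C11 rises to a double bond. In the product `C=[C:12]([C:8](O)=[C:11](C)C)[NH:4]N` both formal charges are gone. N4 stays on C12 as a neutral nitrogen with its hydrogen and its amino group, C8 keeps its hydroxyl group, and C11 keeps its two methyl groups at the end of the new double bond. What is there at the end that was not there at the start is an open chain: the methylene double bond at C12 and the double bond from C8 to C11, joined through the single bond from C12 to C8. Every atom of the starting material is still in that one chain.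

`N1[C@H:3]2[C:13](=[O:14])[C@@H:6]1[CH:5]=[CH:7]2>>[O+:14]#[C-:13].[nH]1[cH:3][cH:7][cH:5][cH:6]1` is the second reaction. C3 and C6 are the two bridgehead carbons of a bicyclic ketone, each with one hydrogen. Each of them is bonded to the unlabelled nitrogen, which has a hydrogen of its own, to C13, and to one carbon of the alkene. C13 is the carbonyl carbon and O14 is its oxygen. C5 and C7 are the two carbons of the double bond, C5 bonded to C6 and C7 bonded to C3. Three bridges run between the bridgeheads: the nitrogen, the carbonyl carbon, and the two-carbon alkene.

What changes here? C13-C6 breaks and C13-C3 breaks. C13 goes off with O14 as carbon monoxide, `[O+:14]#[C-:13]`, drawn with a triple bond, a negative formal charge on the carbon and a positive one on the oxygen. The nitrogen with C3, C7, C5 and C6 is what remains, `[nH]1[cH:3][cH:7][cH:5][cH:6]1`, which is pyrrole. Pyrrole is a five-membered ring with one nitrogen.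

Read side by side off the drawings, the two have this in common: each starts from one compact ring compound with a nitrogen in the ring, in each it is ring bonds that break, and in neither does the drawing show a bond that forms. They are unlike in much. One carbon-nitrogen bond breaks in the first reaction, two carbon-carbon bonds in the second reaction. The first reaction begins with formal charges and ends with none; the second reaction begins with none and ends with the pair drawn on carbon monoxide. The oxygen is a hydroxyl group in the one and a ketone in the other, and a nitrogen-nitrogen bond is found in the first reaction alone. On the count of molecules and on hydrogen, the second reaction's one reactant molecule ends as two molecules, the first reaction's stays one; in neither is a hydrogen among the atoms whose bonds form or break.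

How high is each barrier, and what becomes of it from one kind of energy to the next? All barriers here stand at ωB97M-V/def2-TZVP on geometries from B3LYP-D3(BJ)/def2-SVP in the gas phase; each barrier is counted from the minimum at the reactant end of the path. Temperature 298.15 K; zero-point and thermal terms from the frequencies at B3LYP-D3(BJ)/def2-SVP. The barrier of the first reaction, kind by kind, in kcal/mol: 10.3 (electronic energy), 9.4 (with zero-point energy), 9.1 (enthalpy), 10.0 (free energy, harmonic, 1 atm), 9.8 (free energy, low modes after Grimme, 1 M). For the second reaction, in kcal/mol: 12.6 in electronic energy, 10.7 with zero-point energy, 11.1 as an enthalpy, 9.9 as a free energy (harmonic, 1 atm), 10.1 as a free energy (low modes after Grimme, 1 M).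

What does the zero-point energy do to each barrier? In the calculation, adding zero-point energy moves the second reaction's barrier by -1.9 kcal/mol and the first reaction's by -0.9 kcal/mol: the second reaction's step is the lower by 1.0 kcal/mol. The next step to ask about is the one from enthalpy to free energy. Here going from enthalpy to free energy (harmonic, 1 atm) moves the first reaction's barrier by +0.9 kcal/mol and the second reaction's by -1.2 kcal/mol: the first reaction's step is the higher by 2.1 kcal/mol. How do the two zero-point steps stand among other computed reactions of their own sort? Among the 5,363 computed reactions in which one molecule stays one the zero-point step has a median of -2.2 kcal/mol and its first and last tenth at -3.9 kcal/mol and -0.9 kcal/mol: the first reaction's, -0.9 kcal/mol, lies between these two tenths. -1.9 kcal/mol is the second reaction's zero-point step; the 1,588 computed reactions in which one molecule ends as more have a median of -4.2 kcal/mol, with the first tenth at -6.1 kcal/mol and the last at -2.3 kcal/mol: it lies above the last. The fifth kind of energy is quoted at another standard state. A move of the standard state from 1 atm to 1 M changes neither free-energy barrier: one species goes in and one saddle point comes out in each reaction. Where does all this leave the two barriers next to each other? The calculation finds that in electronic energy the second reaction's barrier is the higher by 2.3 kcal/mol, in free energy (low modes after Grimme, 1 M) by 0.3 kcal/mol: the gap has shrunk by 2.0 kcal/mol. And how common is this order of the zero-point steps among pairs of this sort? As in 66 of 100 pairs of this kind, the reaction whose molecule ends as more has the lower zero-point step.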